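Question: for the insertion of propene into the ring of a keto lactone, say which bonds change, follow them along the computed path, and give the position of the transition state, the sequence of the two new bonds and the height of the barrier.

Answer. At the reactant end there are two separate molecules. The ring partner is `CC1O[C:9](=O)[C:1]1=O`, a ring of four atoms made of a carbon that bears a methyl group, an oxygen, the lactone carbonyl carbon C9 and the ketone carbonyl carbon C1. C9 and C1 are bonded directly to each other, and each carries its own carbonyl oxygen. The other partner is propene, `C[CH:5]=[CH2:6]`, in which C5 carries the methyl group and C6 is the methylene end.

The product is `CC1O[C:9](=O)[CH:5](C)[CH2:6][C:1]1=O`, a ring of six atoms. Comparing the drawings gives the list of changes. C5-C9 forms. C6-C1 forms. C9-C1 breaks. C5-C6 drops to a single bond. The two alkene carbons thus end up between the two carbonyl carbons, and the reacting atoms C1, C9, C5 and C6 form a ring of four atoms at the transition state.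

Three things are open. Do the two new bonds close side by side, or one and then the other? Where on the path does the transition state lie? How high is it?

Two conventions are needed for what follows: by bond order is meant the Wiberg bond order in the IAO basis, by charge the IAO charge, and energies are given in electronic energy at B3LYP-D3(BJ)/def2-SVP in the gas phase, unless something else is named, and a barrier is counted from the complex of the two partners.

The place to begin looking is the pair of contacts between the alkene carbons and the carbonyl carbons, with the ring bond between C9 and C1 beside them. In the calculation, 25% into the stretch of the path in which the bonds change, the electronic energy at B3LYP-D3(BJ)/def2-SVP in the gas phase stands at 30.8 kcal/mol above the complex of the two partners; C5-C9 is 2.42 Å long (bond order 0.04), C6-C1 is 2.00 Å long (0.30), C9-C1 is 1.65 Å long (0.77).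

Where is the top of the path? According to the computed profile, the transition state lies at 46% of the stretch of the path in which the bonds change. Its height comes out as a 44.6 kcal/mol barrier in electronic energy above the complex of the two partners at B3LYP-D3(BJ)/def2-SVP in the gas phase. A single-point energy on the same geometry gives a 46.2 kcal/mol barrier in electronic energy above the complex of the two partners at ωB97M-V/def2-TZVP//B3LYP-D3(BJ)/def2-SVP in the gas phase.

Beyond the top, the same three distances are the thing to watch, now on the product side, where the ring of six atoms still has to be completed at the lactone carbon. There, 77% into the stretch of the path in which the bonds change, the electronic energy at B3LYP-D3(BJ)/def2-SVP in the gas phase stands at 14.4 kcal/mol above the complex of the two partners; C5-C9 is 2.04 Å long (bond order 0.65), C6-C1 is 1.52 Å long (0.95), C9-C1 is 2.17 Å long (0.11).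

The question about the sequence of the two new bonds remains. One of them ties the methylene end to the ketone carbon, the other ties the methyl-bearing alkene carbon to the lactone carbon. How many stages does the path have? The profile shows that the path runs in one stage. As for the sequence within it, along the path C6-C1 changes before C5-C9.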